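In `C[C:5](C)=[CH:3][C:9](C(F)(F)F)=[O:7]`, C5 carries two methyl groups, C9 carries a trifluoromethyl group and is doubly bonded to O7, and C3 stands between C5 and C9. In `CCS[CH:8]=[CH2:6]`, C8 carries the ethylthio group through sulfur, and C6 is a methylene end. The reaction as drawn is `C[C:5](C)=[CH:3][C:9](C(F)(F)F)=[O:7].CCS[CH:8]=[CH2:6]>>CCS[C@H:8]1[O:7][C:9](C(F)(F)F)=[CH:3][C:5](C)(C)[CH2:6]1`. As drawn, from left to right, this step is a hetero-Diels-Alder reaction of a heterodiene with an alkene. Two bonds form, C5-C6 and O7-C8. C3-C9 rises to a double bond. C5-C3, C9-O7 and C6-C8 each drop to a single bond. The product `CCS[C@@H:8]1[CH2:6][C:5](C)(C)[CH:3]=[C:9](C(F)(F)F)[O:7]1` has a six-membered ring made of O7, C3, C5, C6, C8 and C9.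

The saddle point and the minima on both sides were optimised at B3LYP-D3(BJ)/def2-SVP in the gas phase, and every other level here is a single point on those geometries. At the saddle point the reacting atoms form a ring of six atoms, and the transition state is exo, with the ethylthio group as the reference group. How high is the barrier at the geometry's own level? What do the other levels give on the same structures? How far does each of those barriers lie from the one at the geometry's own level?

Unless something else is named, an energy here is an electronic energy at B3LYP-D3(BJ)/def2-SVP in the gas phase and a barrier is counted from the separated molecules. For this step the calculation arrives at a barrier of 10.8 kcal/mol above the separated molecules, in electronic energy at B3LYP-D3(BJ)/def2-SVP in the gas phase. Two single points come next, and they share a basis set. The first of them yields a barrier of 21.6 kcal/mol above the separated molecules, in electronic energy at B3LYP/6-31G(d)//B3LYP-D3(BJ)/def2-SVP in the gas phase. Its partner yields a barrier of 11.6 kcal/mol above the separated molecules, in electronic energy at B3LYP-D3(BJ)/6-31G(d)//B3LYP-D3(BJ)/def2-SVP in the gas phase. The following pair differs in basis set alone. One member has a barrier of 15.5 kcal/mol above the separated molecules, in electronic energy at ωB97X-D/def2-SVP//B3LYP-D3(BJ)/def2-SVP in the gas phase. The other member has a barrier of 19.2 kcal/mol above the separated molecules, in electronic energy at ωB97X-D/def2-TZVP//B3LYP-D3(BJ)/def2-SVP in the gas phase. The last single point stands alone and comes to a barrier of 18.0 kcal/mol above the separated molecules, in electronic energy at ωB97M-V/def2-TZVP//B3LYP-D3(BJ)/def2-SVP in the gas phase.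

The reaction energies run through the levels in the same order. The geometry's own level assigns the step a -30.6 kcal/mol reaction energy between the separate, relaxed molecules of the two sides, in electronic energy at B3LYP-D3(BJ)/def2-SVP in the gas phase. The first pair of single points opens with a -19.9 kcal/mol reaction energy between the separate, relaxed molecules of the two sides, in electronic energy at B3LYP/6-31G(d)//B3LYP-D3(BJ)/def2-SVP in the gas phase. Its second member comes to a -29.9 kcal/mol reaction energy between the separate, relaxed molecules of the two sides, in electronic energy at B3LYP-D3(BJ)/6-31G(d)//B3LYP-D3(BJ)/def2-SVP in the gas phase. The pair that differs in basis set begins with a -35.3 kcal/mol reaction energy between the separate, relaxed molecules of the two sides, in electronic energy at ωB97X-D/def2-SVP//B3LYP-D3(BJ)/def2-SVP in the gas phase. That pair closes with a -27.7 kcal/mol reaction energy between the separate, relaxed molecules of the two sides, in electronic energy at ωB97X-D/def2-TZVP//B3LYP-D3(BJ)/def2-SVP in the gas phase. The remaining level assigns a -30.3 kcal/mol reaction energy between the separate, relaxed molecules of the two sides, in electronic energy at ωB97M-V/def2-TZVP//B3LYP-D3(BJ)/def2-SVP in the gas phase.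

What remains is the distance of each barrier from the value at the geometry's own level, again in the same order. For the first single point, set against B3LYP-D3(BJ)/def2-SVP, B3LYP/6-31G(d)//B3LYP-D3(BJ)/def2-SVP raises the barrier, counted from the separated molecules, by 10.8 kcal/mol; both barriers are in electronic energy in the gas phase. For its partner on the same basis set, set against B3LYP-D3(BJ)/def2-SVP, B3LYP-D3(BJ)/6-31G(d)//B3LYP-D3(BJ)/def2-SVP moves the barrier, counted from the separated molecules, by 0.8 kcal/mol: the two values count as about the same; both barriers are in electronic energy in the gas phase. Turning to the next pair, set against B3LYP-D3(BJ)/def2-SVP, ωB97X-D/def2-SVP//B3LYP-D3(BJ)/def2-SVP raises the barrier, counted from the separated molecules, by 4.7 kcal/mol; both barriers are in electronic energy in the gas phase. For the other member of that pair, set against B3LYP-D3(BJ)/def2-SVP, ωB97X-D/def2-TZVP//B3LYP-D3(BJ)/def2-SVP raises the barrier, counted from the separated molecules, by 8.4 kcal/mol; both barriers are in electronic energy in the gas phase. Finally, set against B3LYP-D3(BJ)/def2-SVP, ωB97M-V/def2-TZVP//B3LYP-D3(BJ)/def2-SVP raises the barrier, counted from the separated molecules, by 7.2 kcal/mol; both barriers are in electronic energy in the gas phase.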